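`C[C@H:1]1[CH:9]=[C:2](C(=O)C(F)(F)F)[CH2:6][C:5](=O)[O:3]1`

A methyl group and one hydrogen sit on C1, a trifluoroacetyl group sits on C2, and a carbonyl oxygen sits on C5 in the reaction `C[C@H:1]1[CH:9]=[C:2](C(=O)C(F)(F)F)[CH2:6][C:5](=O)[O:3]1>>C/[CH:1]=[CH:9]\[C:2](C(=O)C(F)(F)F)=[CH2:6].O=[C:5]=[O:3]`. The step drawn here, read from left to right, is a retro-hetero-Diels-Alder loss of carbon dioxide from a 3,6-dihydro-2-pyranone to a diene. The reactant `C[C@H:1]1[CH:9]=[C:2](C(=O)C(F)(F)F)[CH2:6][C:5](=O)[O:3]1` is a six-membered ring that runs from C1 through C9, C2, C6, C5 and O3 back to C1. C1 is its one stereocentre: a saturated carbon bonded to the ring oxygen O3, to C9, to the methyl group and to its hydrogen. C9 bears one hydrogen and is joined to C2 by the one carbon-carbon double bond of the ring. C2 holds the ketone carbon of the trifluoroacetyl group, and that ketone carbon bears the trifluoromethyl group. C6 is a methylene carbon between C2 and C5. C5 is the carbonyl carbon of the cyclic ester, with a double bond to its oxygen outside the ring and a single bond to O3. Two ring bonds break, C6-C5 and C1-O3. They flank the O3-C5 link, so C5 and O3 leave the ring as one unit. O3-C5 rises to a double bond, which gives carbon dioxide, `O=C=O`. C6-C2 and C9-C1 each rise to a double bond, and C2-C9 drops to a single bond. The four carbons C1, C9, C2 and C6 now form the open-chain diene `[CH2:6]=[C:2](/[CH:9]=[CH:1]\C)C(=O)C(F)(F)F`: C6 is a methylene end, and C1 is an alkene carbon bearing the methyl group and its hydrogen, with no stereocentre left. The geometries come from B3LYP-D3(BJ)/def2-SVP; the barriers, electronic energies in the gas phase, count from the reactant at its lowest located minimum. 56.0 kcal/mol at M06-2X/def2-TZVP, 54.9 kcal/mol at ωB97M-V/def2-TZVP: this step's barrier moves by -1.1 kcal/mol between the two. Eight of ten of the 476 steps of its class computed alike show a move between -1.8 kcal/mol and -0.9 kcal/mol, with a median of -1.4 kcal/mol: this step lies inside that span. For a next step of this class computed alike: add the class's median to the barrier at M06-2X/def2-TZVP and allow for 0.5 kcal/mol: so near the sum came to the barrier at ωB97M-V/def2-TZVP in eight of ten or more of these steps. For this step the sum is 54.6 kcal/mol and the barrier at ωB97M-V/def2-TZVP 54.9 kcal/mol: 0.3 kcal/mol apart, within the allowance.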